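`Fc1cc[c:9]([N:3]=[N+:7]=[N-:6])[n:5]c1`

A: The azide group sits on C9, N5 is the ring nitrogen next to C9, and a fluorine stands on the ring carbon across from C9. The azide chain runs N3, N7, N6, with N6 at its end.

B: Draw the step.

A: `Fc1cc[c:9]([N:3]=[N+:7]=[N-:6])[n:5]c1>>Fc1cc[c:9]2[n:3][n:7][n:6][n:5]2c1`

B: What changes?

A: N5-N6 forms as a new bond. The product has a five-membered ring fused to the six-membered one.

The step drawn here, read from left to right, is an azide-tetrazole ring closure.

B: What did the blind forecast make of this?

A: The forecaster reasoned that the lone pair of N5 would point straight at where N6 must arrive. It thought the main cost would be partial loss of azide conjugation and of aromatic character in the pyridine. The forecaster argued that the fluoro group would lower the density at N5 and slightly raise the barrier. For the reaction energy, the forecaster expected the second ring and the new bond to nearly cancel the lost azide stabilization. It thought the fluoro group would tip the balance slightly back toward the open azide. It expected the step to run mildly downhill.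

B: Now the energies.

A: Barriers are counted from the reactant at its lowest located minimum; unless something else is named they are given in electronic energy, in the gas phase, at ωB97M-V/def2-TZVP//B3LYP-D3(BJ)/def2-SVP. The step has a barrier in electronic energy above the reactant at its lowest located minimum at ωB97M-V/def2-TZVP//B3LYP-D3(BJ)/def2-SVP in the gas phase that comes to 21.0 kcal/mol. The blind forecast of 23.0 kcal/mol for the barrier in electronic energy above the reactant at its lowest located minimum at ωB97M-V/def2-TZVP//B3LYP-D3(BJ)/def2-SVP in the gas phase lies 2.0 kcal/mol over the calculated value and counts as a hit.

B: And with zero-point energy?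

A: The calculation reaches a barrier in electronic energy with zero-point energy above the reactant at its lowest located minimum at ωB97M-V/def2-TZVP//B3LYP-D3(BJ)/def2-SVP in the gas phase that comes to 20.4 kcal/mol.

B: Enthalpy?

A: That kind of energy brings a barrier in enthalpy above the reactant at its lowest located minimum at ωB97M-V/def2-TZVP//B3LYP-D3(BJ)/def2-SVP in the gas phase that comes to 19.8 kcal/mol.

B: And free energy?

A: The harmonic treatment yields a barrier in free energy (harmonic, 1 atm) above the reactant at its lowest located minimum at ωB97M-V/def2-TZVP//B3LYP-D3(BJ)/def2-SVP in the gas phase that comes to 21.3 kcal/mol.

B: With low modes after Grimme?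

A: They leave a barrier in free energy (low modes after Grimme, 1 atm) above the reactant at its lowest located minimum at ωB97M-V/def2-TZVP//B3LYP-D3(BJ)/def2-SVP in the gas phase that comes to 21.1 kcal/mol.

B: What is a standard state?

A: For a dissolved species, it is the fixed reference concentration to which a free energy is referred.

B: Then switch to the molar reference.

A: The harmonic modes give a barrier in free energy (harmonic, 1 M) above the reactant at its lowest located minimum at ωB97M-V/def2-TZVP//B3LYP-D3(BJ)/def2-SVP in the gas phase that comes to 21.3 kcal/mol.

B: And the Grimme treatment there?

A: Here stands a barrier in free energy (low modes after Grimme, 1 M) above the reactant at its lowest located minimum at ωB97M-V/def2-TZVP//B3LYP-D3(BJ)/def2-SVP in the gas phase that comes to 21.1 kcal/mol.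

B: From where else can the count start?

A: The minimum at the reactant end of the path is a starting point of its own, and it carries a barrier in electronic energy above the minimum at the reactant end of the path at ωB97M-V/def2-TZVP//B3LYP-D3(BJ)/def2-SVP in the gas phase that comes to 21.0 kcal/mol.

B: Where does the step lead?

A: The path ends show a -2.8 kcal/mol reaction energy in electronic energy between the minima at the two ends of the path at ωB97M-V/def2-TZVP//B3LYP-D3(BJ)/def2-SVP in the gas phase.

B: The separate molecules show a -2.8 kcal/mol reaction energy in electronic energy between the separate, relaxed molecules of the two sides at ωB97M-V/def2-TZVP//B3LYP-D3(BJ)/def2-SVP in the gas phase.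

A: The geometry method alone shows a 3.0 kcal/mol reaction energy in electronic energy between the minima at the two ends of the path at B3LYP-D3(BJ)/def2-SVP in the gas phase.

B: As to the energy of the whole step, the blind forecast of -3.0 kcal/mol for the reaction energy in electronic energy between the separate, relaxed molecules of the two sides at ωB97M-V/def2-TZVP//B3LYP-D3(BJ)/def2-SVP in the gas phase lies 0.2 kcal/mol under the calculated value and counts as a hit.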